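`[CH:6]#[N+:8][CH2-:1].c1ccc(CC[C:4]#[CH:3])cc1>>c1ccc(CC[C:4]2=[CH:3][CH2:1][N:8]=[CH:6]2)cc1`

`[CH:6]#[N+:8][CH2-:1].COC(=O)CC[C:4]#[CH:3]>>COC(=O)CC[C:4]1=[CH:3][CH2:1][N:8]=[CH:6]1`

Each of the two reactions drawn here, read from left to right, is a 1,3-dipolar cycloaddition of a nitrile ylide to an alkyne.

What stays the same in the benzyl member and the (methoxycarbonyl)methyl member is the nitrile ylide, a chain of three atoms. C6 at one end carries a hydrogen and is joined to N8 by a triple bond as drawn; N8 bears the formal plus charge, and C1 at the other end is a methylene carbon with the formal minus charge. The other partner in both is a terminal alkyne, with the hydrogen on C3 and a side chain on C4. In both reactions, C6-C4 forms and C1-C3 forms, and no bond breaks as drawn. C4-C3, triple in the alkyne, drops to a double bond, and so does C6-N8, triple in the nitrile ylide as drawn. Each product has a five-membered ring of four carbons and one nitrogen. The side chain stays on C4 of that ring, unchanged. C4 carries a methylene carbon in both members, and that carbon carries the one group that differs: a benzyl group in the benzyl member, and a methyl ester on a methylene carbon in the (methoxycarbonyl)methyl member. The changed group sits further off, attached to the carbon next to C4, and none of its atoms gains a bond.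

Each structure is the one optimised at B3LYP-D3(BJ)/def2-SVP, whatever the level of its energy; electronic energy and the gas phase hold for every barrier here; two barriers that lie 1.0 kcal/mol or less apart count as too close to call; the two barriers have one kind of zero: the separated molecules.

At B3LYP-D3(BJ)/def2-SVP the barrier is 5.4 kcal/mol for the benzyl member and 6.3 kcal/mol for the (methoxycarbonyl)methyl member; the gap, 0.9 kcal/mol, is too close to call.

At ωB97M-V/def2-TZVP the calculation gives 8.0 kcal/mol for the benzyl member and 9.2 kcal/mol for the (methoxycarbonyl)methyl member, a gap of 1.2 kcal/mol with the benzyl member as the lower.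

The change from B3LYP-D3(BJ)/def2-SVP to ωB97M-V/def2-TZVP moves the benzyl member's barrier by +2.6 kcal/mol and the (methoxycarbonyl)methyl member's by +2.9 kcal/mol; taken as the (methoxycarbonyl)methyl member's barrier less the benzyl member's, the gap is +0.9 kcal/mol at B3LYP-D3(BJ)/def2-SVP and +1.2 kcal/mol at ωB97M-V/def2-TZVP, a move of 0.3 kcal/mol.

Across 136 counted pairs of 153 reactions in this class, the same change of level moves a barrier by 2.8 kcal/mol in the median and a pair's gap by 0.5 kcal/mol, sizes without sign; eight of ten gaps move by 0.7 kcal/mol or less; of the 99 pairs whose gap is called at B3LYP-D3(BJ)/def2-SVP, the order is kept at ωB97M-V/def2-TZVP by 71, turned round by none and too close to call for 28; this pair is among those counted.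

Turning to a further pair of the class, the gap at B3LYP-D3(BJ)/def2-SVP carries over to ωB97M-V/def2-TZVP as it is, within 0.7 kcal/mol in eight cases of ten; the barriers themselves move at least twice as far: 2.8 kcal/mol in the median against 0.5 kcal/mol; how true either level is lies outside these numbers.

For this pair the gap's move is 0.3 kcal/mol: within the 0.7 kcal/mol of eight in ten; too close to call at B3LYP-D3(BJ)/def2-SVP, the pair's order is called at ωB97M-V/def2-TZVP: the benzyl member has the lower barrier.

How often such an estimate holds was counted on some computed cases of the class; for further cases it may hold less often.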